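`C[C:7]1=[C:9](C)[C@@H:1](C)[C:6]1=O`

Each of the three carbons C1, C7 and C9 carries a methyl group, C1 carries one hydrogen as well, and C6 carries the ketone oxygen, all on one four-membered ring: `C[C:7]1=[C:9](C)[C@@H:1](C)[C:6]1=O>>C[C:7](/[C:9](C)=[CH:1]/C)=[C:6]=O`.

As drawn, from left to right, this step is an electrocyclic ring opening of a cyclobutenone to a vinylketene.

Between C7 and C9 the reactant has its double bond, and C1, a stereocentre, stands next to the ketone carbon C6. C6-C1 breaks, and the ring opens. C7-C9 drops to a single bond. C6-C7 rises to a double bond. C6 then bears two double bonds, one to C7 and one to oxygen. C9-C1 rises to a double bond, and C1 is no longer a stereocentre.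

All barriers rest on electronic energies from B3LYP-D3(BJ)/def2-SVP; nothing was optimised in a solvent model: the gas-phase geometries are kept, and the energy in such a model is computed on them as they are; every barrier is taken from the reactant at its lowest located minimum. For this step the calculation gives a barrier of 27.7 kcal/mol in the gas phase and of 29.2 kcal/mol in a conductor-like polarizable continuum model of acetonitrile, and the shift is +1.5 kcal/mol. Taking the 919 counted steps of the class together, the shifts centre on a median of +1.4 kcal/mol, with eight of ten inside +0.4 kcal/mol to +2.1 kcal/mol; this step is one of the counted; it lies within that span. With a further step of the class in view, the barrier in the conductor-like model of acetonitrile is estimated as the one in the gas phase plus 1.4 kcal/mol, plus or minus 1.0 kcal/mol, the span's greatest distance from the median; the margin is on the shift alone, not on how true the continuum model is; with 1.0 kcal/mol of margin on 1.4 kcal/mol, eight cases of ten share the sign of the shift, while its size runs from +0.4 kcal/mol to +2.1 kcal/mol. Carried out on this step, the rule gives 27.7 kcal/mol plus 1.4 kcal/mol, that is 29.1 kcal/mol; computed in the conductor-like model of acetonitrile, the barrier is 29.2 kcal/mol, a distance of 0.1 kcal/mol, inside the margin; with nothing added the gap would be 1.5 kcal/mol.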